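`[NH:1]([C:5]([C:6]([F:3])(F)F)=[O:2])[c:4]1cccc(O)c1C(c1c(cc(cc1O)C(O[C@H]1[C@H](NC(c2ccc(cc2)O)=O)CCC1)=O)O)=[O:8]`

We start with the rings. A cyclopentane carries an amide nitrogen on one carbon and an ester oxygen on the neighbouring carbon. The amide leads to a para-hydroxyphenyl ring, and the ester leads to a dihydroxyphenyl ring, whose ketone bridge joins it to a last benzene ring. That last ring holds a hydroxyl on one side of the ketone carbon and N1 on the other.

`[NH:1]([C:5]([C:6]([F:3])(F)F)=[O:2])[c:4]1cccc(O)c1C(c1c(cc(cc1O)C(O[C@H]1[C@H](NC(c2ccc(cc2)O)=O)CCC1)=O)O)=[O:8]`

The moving part is C5-N1, where C4 is the ring carbon on N1, H1 is the nitrogen's hydrogen, C5 holds O2, C6 is the trifluoromethyl carbon, and O8 is the ketone oxygen. The motion is a turn about the carbon-nitrogen bond in an N-aryl amide. The numbers we use come from here. The neural network potential OrbMol v2 yielded geometries and energies.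

The forecaster, with only the drawing and the motion in hand, took C5-N1 for a partial double bond, fed by the nitrogen lone pair flowing into the carbonyl. The withdrawing trifluoromethyl group seemed likely to make that carbonyl a better acceptor and tighten the bond, while the ring on N1, a poorer donor still with its benzoyl group, competed for the same lone pair. In the gas phase these influences were taken to roughly cancel, leaving the barrier somewhat below that of a simple alkyl secondary amide. At the saddle point, with resonance lost, N1 was pictured as pyramidalised and the axis as stretched, though the bond to the electron-poor carbon was thought to stay fairly short. The start looked like the usual arrangement, with its dipole well aligned and H1 within reach of O8. The end pushed the twisted ring against the trifluoromethyl group, bringing strain, fluorine repulsion and poorer dipole alignment, and the forecaster judged it clearly uphill.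

Now we fill in the board, taking the torsions first. In the form it leaves C4 stands on the side of O2, and in the form it reaches H1 does. The dihedral angle O2-C5-N1-H1 is about 180° in the form it leaves, 64° in the transition state and about 5° in the form it reaches. At the transition state the torsion O2-C5-N1-C4 comes to -79°; it is about 0° in the form it leaves and about 170° in the form it reaches. At the transition state both groups on N1 lean toward O2, one on each face of the carbonyl plane. A turn about C4-N1 comes with the motion, and the group joined through C5-C6 turns as well. The torsion angle N1-C5-C6-F3 is about 125° in the form it leaves, -172° in the transition state and about -70° in the form it reaches.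

Bond lengths and angles come next. In the form it leaves C5-N1 is 1.35 Å, at the transition state 1.42 Å, in the form it reaches 1.36 Å. For the axis at the saddle point the forecast stood at 1.43 Å, 0.01 Å too long. The sum of the three bond angles at N1 is 360° in the form it leaves, about 350° at the saddle and 359° in the form it reaches. C5-C6 stays at 1.55 Å throughout. The distance H1···O8 is 2.0 Å in the form it leaves, 1.9 Å at the transition state and 3.4 Å in the form it reaches. The potential aims to copy ωB97M-V/def2-TZVPD.

Last come the energies. Gas-phase electronic energy is meant, counted from the starting minimum. We find a saddle point 18.8 kcal/mol above the start. The barrier is that of one initial conformer. For the barrier the guess stood at 17.5 kcal/mol, 1.3 kcal/mol too low. The step ends 7.2 kcal/mol above its start, and that leaves a return barrier of 11.6 kcal/mol. On end minus start the forecaster gave 5.0 kcal/mol, which is 2.2 kcal/mol too low. Just one of the two paths over the top was calculated.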